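All four paths share one set of connections and one set of bond changes. The starting structure is `CO[C:3]([O:2][C@H:7](c1cccc(F)c1)[CH:1]=[CH2:8])=[CH2:4]`. C7 carries O2, the fluorophenyl ring and C1; C1 is double-bonded to C8; and O2 is bonded to C3, which carries a methoxy group and is double-bonded to the methylene end C4. The boat Z-alkene path is drawn from the other configuration at C7, `CO[C:3]([O:2][C@@H:7](c1cccc(F)c1)[CH:1]=[CH2:8])=[CH2:4]`, with the same connections. These starting structures are mirror images, and either enantiomer can take any of the paths. The reaction, as drawn for the chair Z-alkene path, is `CO[C:3]([O:2][C@H:7](c1cccc(F)c1)[CH:1]=[CH2:8])=[CH2:4]>>CO[C:3](=[O:2])[CH2:4][CH2:8]/[CH:1]=[CH:7]\c1cccc(F)c1`.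

C4-C8 forms and O2-C7 breaks. C3-O2 rises to a double bond and C4-C3 drops to a single bond; C7-C1 rises to a double bond and C1-C8 drops to a single bond. In the calculation, the reacting atoms form a ring of six atoms at each transition state: O2, C3, C4, C8, C1 and C7.

The paths part in two respects. This ring has a chair shape on two paths and a boat shape on the other two. The alkene of the product is Z in `CO[C:3](=[O:2])[CH2:4][CH2:8]/[CH:1]=[CH:7]\c1cccc(F)c1` and E in `CO[C:3](=[O:2])[CH2:4][CH2:8]/[CH:1]=[CH:7]/c1cccc(F)c1`. That makes four names: the chair Z-alkene, chair E-alkene, boat Z-alkene and boat E-alkene paths. Two questions are open. How far have C4-C8 and O2-C7 come at each transition state, and how high is each barrier?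

Take the bonds first. Bond orders are Wiberg bond orders in the IAO basis, at B3LYP-D3(BJ)/def2-SVP. Among the chair paths, C4-C8 has made 18% of its change in bond order at the transition state of the chair Z-alkene path, and O2-C7 has made 47% of its change in bond order. On the other chair path, C4-C8 has made 19% of its change in bond order at the transition state of the chair E-alkene path, and O2-C7 has made 49% of its change in bond order. Turning to the boat shape, C4-C8 has made 19% of its change in bond order at the transition state of the boat Z-alkene path, and O2-C7 has made 49% of its change in bond order. On the remaining path, C4-C8 has made 15% of its change in bond order at the transition state of the boat E-alkene path, and O2-C7 has made 48% of its change in bond order. As for the position of the saddle points, the transition state is early in all four paths.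

Now the heights. Here the level is ωB97M-V/def2-TZVP//B3LYP-D3(BJ)/def2-SVP in the gas phase, energies are told in electronic energy and a barrier is measured from the reactant at its lowest located minimum, save where something else is named. The calculation places the four transition states in rising order of the barrier in electronic energy above the reactant at its lowest located minimum at ωB97M-V/def2-TZVP//B3LYP-D3(BJ)/def2-SVP in the gas phase: the chair E-alkene path, 23.0 kcal/mol; the boat E-alkene path, 25.0 kcal/mol; the chair Z-alkene path, 26.5 kcal/mol; the boat Z-alkene path, 27.9 kcal/mol.

Hold the alkene at E and set the two shapes side by side: the chair E-alkene path is favoured over the boat E-alkene path, of the paths computed. In numbers, the barrier in electronic energy above the reactant at its lowest located minimum at ωB97M-V/def2-TZVP//B3LYP-D3(BJ)/def2-SVP in the gas phase of the boat E-alkene path lies 2.0 kcal/mol above that of the chair E-alkene path. Hold the shape at chair and set the two alkenes side by side: the barrier in electronic energy above the reactant at its lowest located minimum at ωB97M-V/def2-TZVP//B3LYP-D3(BJ)/def2-SVP in the gas phase of the chair E-alkene path lies 3.5 kcal/mol below that of the chair Z-alkene path. A second set of barriers stands beside these, and for the chair E-alkene path the calculation comes to a 17.7 kcal/mol barrier in electronic energy above the reactant at its lowest located minimum at B3LYP-D3(BJ)/def2-SVP in the gas phase on the chair E-alkene path. Its boat counterpart has an 18.8 kcal/mol barrier in electronic energy above the reactant at its lowest located minimum at B3LYP-D3(BJ)/def2-SVP in the gas phase on the boat E-alkene path.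

How evenly do the two bonds change at the four saddle points? The answer comes as one quantity, in rising order of the synchronicity at the transition state: the boat E-alkene path, 0.48; the chair E-alkene path, 0.56, and the boat Z-alkene path, 0.57, and the chair Z-alkene path, 0.57, about the same. Within the E-alkene pair, at the transition state of the chair E-alkene path, C4-C8 is less advanced than O2-C7, and at the transition state of the boat E-alkene path, O2-C7 is further along than C4-C8.

Two products stand at the end of the four paths, and each is reached by one chair path and one boat path. Now the reaction energies. In rising order of the reaction energy in electronic energy between the reactant and the product, each at its lowest located minimum at ωB97M-V/def2-TZVP//B3LYP-D3(BJ)/def2-SVP in the gas phase: the boat E-alkene path, -38.1 kcal/mol, and the chair E-alkene path, -38.1 kcal/mol, about the same; the boat Z-alkene path, -36.3 kcal/mol, and the chair Z-alkene path, -36.3 kcal/mol, about the same. Does the reaction energy go along with the barrier here? Among the four paths, in every pair that differs in both, the lower barrier in electronic energy above the reactant at its lowest located minimum at ωB97M-V/def2-TZVP//B3LYP-D3(BJ)/def2-SVP in the gas phase goes with the lower reaction energy between the reactant and the product, each at its lowest located minimum; in two further pairs the barrier differs though the reaction energy does not.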